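In the reactant `CCOC(=O)[C:2](=[CH2:4])[CH2:7][O:3][S@:8](C)=O`, C2 bears an ethyl ester group and stands between two carbons: C4, a methylene end joined to C2 by a double bond, and C7, a methylene carbon that carries O3. O3 links C7 to S8, and S8 has a methyl group and a doubly bonded oxygen atom as its other two neighbours; the drawing gives S8 a defined configuration. The product is `CCOC(=O)[C:2]([CH2:4][S@@:8](C)(=O)=[O:3])=[CH2:7]`. As drawn, from left to right, this step is a [2,3] rearrangement of an allyl sulfinate to an allyl sulfone.

The new bond C4-S8 forms, and C7-O3 breaks. C2-C7 rises to a double bond, and C4-C2 drops to a single bond. O3-S8 rises to a double bond. S8, with three neighbours in the reactant, has four in the product: the methyl carbon, C4, O3 and the second oxygen atom. In the product C4 is a methylene carbon linking C2 to S8, and C7 is the methylene end on C2. At the saddle point the reacting atoms C4, C2, C7, O3 and S8 form a ring of five atoms.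

Every barrier is taken from the reactant at its lowest located minimum; the geometries are those optimised in the gas phase, and a solvent model enters by single-point energies on them; all barriers rest on electronic energies from B3LYP-D3(BJ)/def2-SVP. In a conductor-like polarizable continuum model of acetonitrile this step's barrier is 31.9 kcal/mol; in the SMD (solvation model based on density) continuum model of acetonitrile it is 32.0 kcal/mol, and the shift is +0.1 kcal/mol. Looking at all 96 counted steps of this class, this change of model moves the barrier by +0.5 kcal/mol in the median; +0.3 kcal/mol to +0.9 kcal/mol covers eight of ten steps; this step belongs to those counted and lies below that span. If a further step of this class is in question, the barrier in the SMD model of acetonitrile is estimated as the one in the conductor-like model of acetonitrile plus 0.5 kcal/mol, in most cases within 0.4 kcal/mol, the farthest that the span runs from its median; what the margin covers is the shift's spread among the counted steps, not a model's error; more than half of the median shift is margin here (0.4 kcal/mol of 0.5 kcal/mol): the direction carries to a further step, the size much less so. Worked through for this step, 31.9 kcal/mol plus 0.5 kcal/mol equals 32.4 kcal/mol; in the SMD model of acetonitrile the calculation finds 32.0 kcal/mol; the gap, 0.4 kcal/mol, lies inside the margin; had nothing been added, only 0.1 kcal/mol would lie between the two: this step is served better without the rule; the margin goes by the span's longer side, so a step past the end that lies nearer the median may still be inside it.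

How often such an estimate holds was counted on some computed cases of the class; for further cases it may hold less often.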